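One bond has to be made in `COC(=O)C[C:9]#[N+:3][CH-:5][C:8](C#N)=[CH2:6]>>COC(=O)C[C:9]1=[N:3][CH:5]=[C:8](C#N)[CH2:6]1`: C9-C6 forms, joining the carbon that bears the ester side chain to the methylene end of the vinyl unit. No bond breaks as drawn. C8-C6 drops to a single bond, C5-C8 rises to a double bond, and the triple bond C9-N3 becomes a double bond. The cyano group stays on C8 and the ester side chain stays on C9. The product `COC(=O)CC1=NC=C(C#N)C1` has a five-membered ring of four carbons and one nitrogen. As drawn, from left to right, this step is a 1,5-electrocyclisation of a C-vinyl nitrile ylide.

How high is the climb to the saddle point on this path? One saddle point can be quoted with several correct numbers, so two further questions stand beside the first. What number belongs to each kind of energy, and what number belongs to each level of theory on the same geometries? The figures are set out here as they stand, with no ranking among them.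

Energies are given in electronic energy at ωB97M-V/def2-TZVP//B3LYP-D3(BJ)/def2-SVP in the gas phase and a barrier is counted from the reactant at its lowest located minimum, unless something else is named. The calculation places the saddle point of this step at a barrier of 9.5 kcal/mol above the reactant at its lowest located minimum, in electronic energy at ωB97M-V/def2-TZVP//B3LYP-D3(BJ)/def2-SVP in the gas phase.

A ladder of energies starts from that bare value. Its first rung carries a barrier of 9.5 kcal/mol above the reactant at its lowest located minimum, in electronic energy with zero-point energy at ωB97M-V/def2-TZVP//B3LYP-D3(BJ)/def2-SVP in the gas phase. The second rung carries a barrier of 8.8 kcal/mol above the reactant at its lowest located minimum, in enthalpy at ωB97M-V/def2-TZVP//B3LYP-D3(BJ)/def2-SVP in the gas phase. The third rung carries a barrier of 11.6 kcal/mol above the reactant at its lowest located minimum, in free energy (harmonic, 1 atm) at ωB97M-V/def2-TZVP//B3LYP-D3(BJ)/def2-SVP in the gas phase. The treatment of low modes after Grimme gives each vibration an entropy between that of a harmonic oscillator and that of a free rotor, nearer the rotor the softer the vibration, while zero-point energy and enthalpy stay harmonic. With that treatment the ladder reaches a barrier of 10.6 kcal/mol above the reactant at its lowest located minimum, in free energy (low modes after Grimme, 1 atm) at ωB97M-V/def2-TZVP//B3LYP-D3(BJ)/def2-SVP in the gas phase. Under the other standard state, the harmonic treatment gives a barrier of 11.6 kcal/mol above the reactant at its lowest located minimum, in free energy (harmonic, 1 M) at ωB97M-V/def2-TZVP//B3LYP-D3(BJ)/def2-SVP in the gas phase. With the low modes handled as just described, that standard state gives a barrier of 10.6 kcal/mol above the reactant at its lowest located minimum, in free energy (low modes after Grimme, 1 M) at ωB97M-V/def2-TZVP//B3LYP-D3(BJ)/def2-SVP in the gas phase.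

The geometries can also stay in place while the level of theory is exchanged. Side by side, one set of structures, the saddle point and the minima on both sides as optimised at B3LYP-D3(BJ)/def2-SVP, gives a barrier in electronic energy above the reactant at its lowest located minimum in the gas phase of 11.9 kcal/mol at B3LYP-D3(BJ)/def2-SVP, 11.5 kcal/mol at PBE0-D3(BJ)/def2-SVP, 11.3 kcal/mol at ωB97X-D/def2-SVP, 11.2 kcal/mol at ωB97X-D/def2-TZVP and 9.5 kcal/mol at ωB97M-V/def2-TZVP. Taken one at a time, set against B3LYP-D3(BJ)/def2-SVP, PBE0-D3(BJ)/def2-SVP//B3LYP-D3(BJ)/def2-SVP moves the barrier, counted from the reactant at its lowest located minimum, by 0.4 kcal/mol: the two values count as about the same; both barriers are in electronic energy in the gas phase. Next, set against B3LYP-D3(BJ)/def2-SVP, ωB97X-D/def2-SVP//B3LYP-D3(BJ)/def2-SVP moves the barrier, counted from the reactant at its lowest located minimum, by 0.6 kcal/mol: the two values count as about the same; both barriers are in electronic energy in the gas phase. Lastly, set against B3LYP-D3(BJ)/def2-SVP, ωB97X-D/def2-TZVP//B3LYP-D3(BJ)/def2-SVP moves the barrier, counted from the reactant at its lowest located minimum, by 0.7 kcal/mol: the two values count as about the same; both barriers are in electronic energy in the gas phase.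

The path ends at the ring of `COC(=O)CC1=NC=C(C#N)C1`. The step has a reaction energy that comes to -53.6 kcal/mol between the minima at the two ends of the path, in electronic energy at ωB97M-V/def2-TZVP//B3LYP-D3(BJ)/def2-SVP in the gas phase. It also has a reaction energy that comes to -46.0 kcal/mol between the minima at the two ends of the path, in electronic energy at B3LYP-D3(BJ)/def2-SVP in the gas phase.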